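What happens in `C/C=[C:1](\O)[C:3](C)(O)[OH:6]>>C[C:3](O)=[O:6].C/C=[CH:1]\O`, and how large is the barrier of this step?

The ring of atoms in which the bonds change has four members at the saddle point: C1, C3, O6 and H6. A carbon-hydrogen bond forms, a carbon-carbon bond breaks, a hydrogen-oxygen bond breaks and a carbon-oxygen single bond becomes a double bond: this step and the other members of its class, steps that start from one molecule, taken from two public data sets and computed anew, share this pattern of bonds. In the steps of one class the same bonds change and the same ones share an atom; the members have at most 10 non-hydrogen atoms.

Let us read the step from the one molecule on the left, `C/C=[C:1](\O)[C:3](C)(O)[OH:6]`. It is an enol: C1 carries a hydroxyl group and stands in a double bond to a carbon that bears a methyl group and a hydrogen. C1 has one further neighbour, C3, joined to it by a single bond. The other three partners of C3 are a methyl group and two hydroxyl groups. One of these hydroxyl groups is O6 with its hydrogen H6. C1 bears no hydrogen in the reactant. In the step, the O6-H6 bond breaks and the C1-H6 bond forms. The C3-C1 bond breaks, so one molecule becomes two. The C3-O6 bond rises to a double bond. C3 now bears a double bond to O6 beside its methyl group and its remaining hydroxyl group, in acetic acid, `C[C:3](=[O:6])O`. C1 now bears the former H6 beside its hydroxyl group, in the enol `C/C=C\O`.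

Both barriers count from the minimum at the reactant end of the path, at B3LYP-D3(BJ)/def2-SVP in the gas phase, with geometries and harmonic frequencies of that level; in this class one molecule passes through the saddle point. Zero-point energy is what a molecule's vibrations keep at absolute zero; a barrier takes in its change from starting point to saddle point. For this step the calculation gives 71.5 kcal/mol in electronic energy and 66.6 kcal/mol with zero-point energy: its correction is -4.9 kcal/mol. -4.9 kcal/mol is the median correction over 191 of the class's steps, and -5.7 kcal/mol to -3.9 kcal/mol holds four in five of them; the step told here lies inside that range. For a further step of the class: its electronic barrier less 4.9 kcal/mol, margin 1.0 kcal/mol: enough in at least four of five counted steps. Checked on this step itself: 66.6 kcal/mol from the rule, 66.6 kcal/mol from the calculation, a distance of 0.0 kcal/mol, inside the margin.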